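The two molecules are an aryl azide with a trifluoromethyl group opposite the azide on the benzene ring, and methyl vinyl ether.

`FC(F)(F)c1ccc([N:4]=[N+:7]=[N-:9])cc1.CO[CH:8]=[CH2:1]>>CO[C@@H:8]1[N:4](c2ccc(C(F)(F)F)cc2)[N:7]=[N:9][CH2:1]1`

The product as drawn holds a new ring of five atoms, three nitrogens and two carbons, with the methoxy group on the carbon next to the aryl-bearing nitrogen. Two bonds form, N4-C8 and N9-C1. In the computed path at the reactant end of the path the two partners lie side by side in one complex.

In the order reactant end of the path, transition state, product end, the bonds that change have these Wiberg orders (IAO basis, at B3LYP-D3(BJ)/def2-SVP): N4-C8 0.00, 0.24, 0.95; N9-C1 0.00, 0.43, 1.00; N4-N7 1.49, 1.37, 1.12; C8-C1 1.85, 1.45, 0.97; N9-N7 2.33, 2.03, 1.82. N9 is the outer nitrogen of the azide and C1 the methylene end of the vinyl group, while N4 carries the aryl ring and C8 carries the methoxy group; of the bonds that form or break, N9-C1, which forms, has come furthest at the transition state, 43% of its change in bond order, and N4-C8, which forms, least, 25%. The synchronicity at the transition state is 0.73: it is counted only over the bonds that form or break (N4-C8 and N9-C1), not over those that only change their order, and 1 would mean that all of them have gone through the same share of their change in bond order. The transition state has a single imaginary frequency of 323i cm-1; of the stretching of the two forming bonds in that mode N9-C1 makes up the largest share, 75%.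

Atom by atom, the IAO charge, at B3LYP-D3(BJ)/def2-SVP, in e at the reactant end of the path, the transition state, the product end: N4 -0.26, -0.23, -0.09; N7 0.34, 0.15, -0.03; N9 -0.15, -0.15, -0.17; C8 0.08, 0.13, 0.15; C1 -0.42, -0.35, -0.20. N7 is the middle nitrogen of the azide, drawn with a formal positive charge between N4 and N9 in the starting material and drawn neutral in the ring; among the labelled atoms N7 has become more negative by 0.19 e on the way to the transition state, more than any other. The Wiberg orders of an atom's own changing bonds, summed at the reactant end of the path, then at the transition state, then at the product end: N7 (N4-N7 and N9-N7): 3.82, 3.40, 2.94, with a value at the transition state that is neither its lowest nor its highest by as much as 0.10.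

For the azide and the vinyl ether closing this ring the calculation gives a barrier in electronic energy above the separated molecules at ωB97M-V/def2-TZVP//B3LYP-D3(BJ)/def2-SVP in the gas phase that comes to 18.8 kcal/mol.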